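What is the barrier of the step `c1ccc([C:2]#[N+:6][S-:7])cc1.COC[C:9](C)=[CH2:1]>>COC[C@@:9]1(C)[S:7][N:6]=[C:2](c2ccccc2)[CH2:1]1`, and what number does it take with each starting point, level and medium?

Two bonds have to form, C2-C1 and S7-C9. C1-C9 drops to a single bond. C2-N6, drawn triple on the left, is drawn double on the right. In the left-hand molecule, C2 carries the phenyl ring, N6 carries the formal positive charge and S7 the formal negative charge. In the partner, C1 is the methylene end, and C9 bears the methyl group and the methoxymethyl group. N6 and S7 stay bonded, and the two ends of that chain, C2 and S7, each take one carbon of the partner. The product `COC[C@]1(C)CC(c2ccccc2)=NS1` holds a five-membered ring.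

The step drawn here, read from left to right, is a 1,3-dipolar cycloaddition of a nitrile sulfide to an alkene.

Three questions are open. From which point is the climb counted? How far does the number move when the same geometries are taken to other levels? What does a continuum solvent do to it?

The first energy now comes into view: energies are given in electronic energy at ωB97M-V/def2-TZVP//B3LYP-D3(BJ)/def2-SVP in the gas phase and a barrier is counted from the separated molecules, unless something else is named. The climb to the saddle point comes out as a barrier of 10.4 kcal/mol above the separated molecules, in electronic energy at ωB97M-V/def2-TZVP//B3LYP-D3(BJ)/def2-SVP in the gas phase.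

The separated molecules are one starting point. The two partners also form a complex at the reactant end of the path, and this minimum is a second one. The same saddle point then stands at a barrier of 15.0 kcal/mol above the complex of the two partners, in electronic energy at ωB97M-V/def2-TZVP//B3LYP-D3(BJ)/def2-SVP in the gas phase.

How far apart do the two zeros lie at the level of the geometries? Counted from the complex of the two partners the barrier in electronic energy at B3LYP-D3(BJ)/def2-SVP in the gas phase is 6.7 kcal/mol higher than counted from the separated molecules. Keep basis-set superposition in mind: with a double-zeta basis, partners that sit close use each other's basis functions, so the complex and the saddle point both come out a few kcal/mol too low relative to the separated molecules.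

Now the structures stay as they are and the level changes. Side by side, the barrier in electronic energy above the separated molecules in the gas phase, always with the saddle point and the minima on both sides as optimised at B3LYP-D3(BJ)/def2-SVP, comes to 5.4 kcal/mol at B3LYP-D3(BJ)/def2-SVP, 11.4 kcal/mol at ωB97X-D/6-311+G(d,p), 9.6 kcal/mol at ωB97X-D/def2-SVP, 12.3 kcal/mol at ωB97X-D/def2-TZVP and 10.4 kcal/mol at ωB97M-V/def2-TZVP. Each of these can be set against the level of the geometries. For the first comparison, from B3LYP-D3(BJ)/def2-SVP to ωB97X-D/def2-SVP//B3LYP-D3(BJ)/def2-SVP the barrier, counted from the separated molecules, rises by 4.2 kcal/mol; both barriers are in electronic energy in the gas phase. Next, from B3LYP-D3(BJ)/def2-SVP to ωB97X-D/6-311+G(d,p)//B3LYP-D3(BJ)/def2-SVP the barrier, counted from the separated molecules, rises by 6.0 kcal/mol; both barriers are in electronic energy in the gas phase. The third comparison runs the same way: from B3LYP-D3(BJ)/def2-SVP to ωB97X-D/def2-TZVP//B3LYP-D3(BJ)/def2-SVP the barrier, counted from the separated molecules, rises by 6.9 kcal/mol; both barriers are in electronic energy in the gas phase.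

Two solvents, each in two continuum models, come last. For the first solvent, the barrier, counted from the separated molecules, rises by 1.1 kcal/mol on the way from the gas phase into a conductor-like polarizable continuum model of toluene, at B3LYP-D3(BJ)/def2-SVP, in electronic energy, and the barrier, counted from the separated molecules, rises by 1.9 kcal/mol on the way from the gas phase into the SMD (solvation model based on density) continuum model of toluene, at B3LYP-D3(BJ)/def2-SVP, in electronic energy. For the second solvent, the barrier, counted from the separated molecules, rises by 2.1 kcal/mol on the way from the gas phase into a conductor-like polarizable continuum model of acetonitrile, at B3LYP-D3(BJ)/def2-SVP, in electronic energy, and the barrier, counted from the separated molecules, rises by 2.3 kcal/mol on the way from the gas phase into the SMD (solvation model based on density) continuum model of acetonitrile, at B3LYP-D3(BJ)/def2-SVP, in electronic energy.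

There remains where the step leads, to the ring. The calculation reaches a -36.3 kcal/mol reaction energy between the minima at the two ends of the path, in electronic energy at B3LYP-D3(BJ)/def2-SVP in the gas phase. The step ends with a -45.5 kcal/mol reaction energy between the minima at the two ends of the path, in electronic energy at ωB97M-V/def2-TZVP//B3LYP-D3(BJ)/def2-SVP in the gas phase.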